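`C1CO[B:4]([CH2:8][CH:7]=[CH2:5])O1.FC[CH:9]=[O:1]`

C5-C9 and B4-O1 have to be made and C8-B4 has to be broken in `C1CO[B:4]([CH2:8][CH:7]=[CH2:5])O1.FC[CH:9]=[O:1]>>FC[C@H:9]([CH2:5][CH:7]=[CH2:8])[O:1][B:4]1OCCO1`. As drawn, from left to right, this step is an allylboration of an aldehyde.

What do the two molecules bring to these bonds? In `[CH2:5]=[CH:7][CH2:8][B:4]1OCCO1`, B4 stands in a five-membered ring with two oxygens and two carbons, and it bears an allyl group through C8. That chain runs from the methylene C8 to C7, which is double-bonded to the terminal methylene C5. In `[O:1]=[CH:9]CF`, C9 is the carbonyl carbon, double-bonded to O1, and it bears one hydrogen and a fluoromethyl group.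

What becomes of the double bonds? C5-C7 drops to a single bond, C7-C8 rises to a double bond, and O1-C9 drops to a single bond.

What is new in the product `[CH2:8]=[CH:7][CH2:5][C@@H:9](CF)[O:1][B:4]1OCCO1`? C9 is now a stereocentre bearing hydrogen, the fluoromethyl group, O1 and an allyl group attached through C5, and O1 links C9 to B4.

What shape do the reacting atoms take on the way? At the saddle point the reacting atoms form a ring of six atoms, in the boat form.

Geometries from B3LYP-D3(BJ)/def2-SVP; on them electronic energies in the gas phase, barriers from the separated molecules. This step's barrier reads 7.8 kcal/mol at M06-2X/def2-TZVP and 10.2 kcal/mol at ωB97M-V/def2-TZVP, a move by +2.4 kcal/mol. Its class, 56 steps computed alike, has a median of +2.1 kcal/mol for that change, with eight of ten from +1.6 kcal/mol to +2.6 kcal/mol: this step lies inside that span. With the median of the class added, the barrier at M06-2X/def2-TZVP met the one at ωB97M-V/def2-TZVP within 0.5 kcal/mol in eight of ten or more of the counted steps; the same sum and allowance serve for a next step computed alike. If nothing is added, this step's barrier at M06-2X/def2-TZVP is 2.4 kcal/mol off the one at ωB97M-V/def2-TZVP; the sum with the median, 9.9 kcal/mol, is 0.3 kcal/mol off, within the allowance. This step belongs to the 56 steps counted.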